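`CC[C:9](=O)[O:1]/[C:5](C)=[N:8]/C(F)F>>CC[C:9](=O)[N:8](C(F)F)[C:5](C)=[O:1]`

`CC[C:9](=O)[O:1]/[C:5](C)=[N:8]/c1ccco1>>CC[C:9](=O)[N:8](c1ccco1)[C:5](C)=[O:1]`

Each of the two reactions drawn here, read from left to right, is a Mumm rearrangement.

The single change between the two structures is the group on N8: the difluoromethyl member has a difluoromethyl group there, and the 2-furyl member has a furan ring, bonded to N8 through the ring carbon next to the ring oxygen. The rest of the two reactants is the same. A propanoyl group is bonded through its carbonyl carbon, C9, to O1. O1 is bonded to C5, and C5 carries a methyl group and a double bond to N8. In both reactions N8-C9 forms and O1-C9 breaks, which hands the propanoyl group from O1 to N8. C5-O1 rises to a double bond and C5-N8 drops to a single bond. The varied group therefore sits directly on a reacting atom, the nitrogen that takes up the new bond, and its own bond to N8 stays in place. Each product has a nitrogen with three carbon substituents: the propanoyl group, an acetyl group built from C5, O1 and the methyl group, and the varied group. No atom enters or leaves, so each product is an isomer of its reactant.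

No lower barrier is named where the two lie within 1.0 kcal/mol; the zero of both barriers is the reactant at its lowest located minimum; one set of geometries, from B3LYP-D3(BJ)/def2-SVP, serves both levels; every barrier below is an electronic energy in the gas phase.

The difluoromethyl member's barrier stands at 17.2 kcal/mol and the 2-furyl member's at 20.7 kcal/mol at B3LYP/def2-SVP: the two lie 3.5 kcal/mol apart, and the difluoromethyl member has the lower barrier.

For the difluoromethyl member the barrier at B3LYP-D3(BJ)/def2-SVP is 16.1 kcal/mol, for the 2-furyl member it is 18.5 kcal/mol; between the two lies a gap of 2.4 kcal/mol, the difluoromethyl member being the lower.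

Between B3LYP/def2-SVP and B3LYP-D3(BJ)/def2-SVP the two barriers move by -1.1 kcal/mol (the difluoromethyl member) and -2.2 kcal/mol (the 2-furyl member); the 2-furyl member's barrier less the difluoromethyl member's makes a gap of +3.5 kcal/mol before the change and of +2.4 kcal/mol after, a move of 1.1 kcal/mol.

Across 141 counted pairs of 117 reactions in this class, 1.3 kcal/mol is the median size of a barrier's move and 0.6 kcal/mol that of a gap's; eight of ten gaps move by 1.3 kcal/mol or less; where the gap is called at B3LYP/def2-SVP, in 96 pairs, the order holds at B3LYP-D3(BJ)/def2-SVP in 71, turns in none and is too close to call in 25; this pair is among those counted.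

Turning to a further pair of the class, the estimate of the gap at B3LYP-D3(BJ)/def2-SVP is the gap at B3LYP/def2-SVP, to within 1.3 kcal/mol in eight cases of ten; against a gap's 0.6 kcal/mol, a barrier's own median move is 1.3 kcal/mol: twice as much or more; none of these numbers says how accurate either level is.

Here the gap moves by 1.1 kcal/mol, which is within the allowance of 1.3 kcal/mol; and the order stands: the lower barrier is the difluoromethyl member's at B3LYP/def2-SVP and at B3LYP-D3(BJ)/def2-SVP.

How often such an estimate holds was counted on some computed cases of the class; for further cases it may hold less often.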